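Two bonds have to be made in `COC[C:10](=[O:1])[CH:7]=[C:6]=[O:9].[CH:5]#[CH:3]>>COC[c:10]1[o:1][cH:5][cH:3][c:6](=[O:9])[cH:7]1`: O1-C5 and C6-C3. O1 is the carbonyl oxygen on C10, C6 is the ketene carbon that carries O9, and C5 and C3 are the two ends of the alkyne. None of the drawn bonds breaks. O1-C10 drops to a single bond, C7-C6 drops to a single bond, and C10-C7 rises to a double bond. C5-C3, the triple bond of the alkyne, becomes a double bond. The product `COCc1cc(=O)cco1` carries a six-membered ring. As drawn, from left to right, this step is a [4+2] cycloaddition of an alpha-oxoketene with an alkyne to a 4H-pyran-4-one.

One saddle point stands between the two ends of this path, and several numbers can be quoted for its height, each of them correct. How high is it, from which starting point, with which method, in which medium?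

A convention comes first: the level is ωB97M-V/def2-TZVP//B3LYP-D3(BJ)/def2-SVP in the gas phase and the energies are given in electronic energy, unless something else is named; a barrier is counted from the separated molecules. In the calculation the step has a barrier in electronic energy above the separated molecules at ωB97M-V/def2-TZVP//B3LYP-D3(BJ)/def2-SVP in the gas phase that comes to 23.8 kcal/mol.

From where else can the climb be counted? The two molecules also meet in a complex, a minimum at the reactant end of the path, and that gives a second starting point. The same saddle point then shows a barrier in electronic energy above the complex of the two partners at ωB97M-V/def2-TZVP//B3LYP-D3(BJ)/def2-SVP in the gas phase that comes to 26.2 kcal/mol.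

How far apart do the two starting points lie with the method that produced the geometries? Counted from the complex of the two partners the barrier in electronic energy at B3LYP-D3(BJ)/def2-SVP in the gas phase is 3.4 kcal/mol higher than counted from the separated molecules. One caution: in a basis of this size each partner borrows the other's basis functions once the two are close, which lowers the complex and the transition state by a few kcal/mol against the separated molecules (basis-set superposition).

What do other methods make of the same structures? The barrier in electronic energy above the separated molecules in the gas phase, always with the saddle point and the minima on both sides as optimised at B3LYP-D3(BJ)/def2-SVP, comes to 16.5 kcal/mol at B3LYP-D3(BJ)/def2-SVP, 20.3 kcal/mol at M06-2X/6-31G(d), 18.5 kcal/mol at PBE0-D3(BJ)/def2-TZVP and 23.8 kcal/mol at ωB97M-V/def2-TZVP.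

How large is each move away from the method of the geometries? Going from B3LYP-D3(BJ)/def2-SVP to M06-2X/6-31G(d)//B3LYP-D3(BJ)/def2-SVP, in electronic energy in the gas phase, raises the barrier, counted from the separated molecules, by 3.8 kcal/mol. Likewise, going from B3LYP-D3(BJ)/def2-SVP to PBE0-D3(BJ)/def2-TZVP//B3LYP-D3(BJ)/def2-SVP, in electronic energy in the gas phase, raises the barrier, counted from the separated molecules, by 2.0 kcal/mol.

The last question is what a surrounding continuum does to the count. Going from the gas phase to a conductor-like polarizable continuum model of acetonitrile at B3LYP-D3(BJ)/def2-SVP, in electronic energy, raises the barrier, counted from the separated molecules, by 3.6 kcal/mol. The second model of that solvent gives a shift of its own: going from the gas phase to the SMD (solvation model based on density) continuum model of acetonitrile at B3LYP-D3(BJ)/def2-SVP, in electronic energy, raises the barrier, counted from the separated molecules, by 3.2 kcal/mol. The other solvent comes next: going from the gas phase to a conductor-like polarizable continuum model of toluene at B3LYP-D3(BJ)/def2-SVP, in electronic energy, raises the barrier, counted from the separated molecules, by 2.0 kcal/mol. Its second model completes the set: going from the gas phase to the SMD (solvation model based on density) continuum model of toluene at B3LYP-D3(BJ)/def2-SVP, in electronic energy, raises the barrier, counted from the separated molecules, by 1.6 kcal/mol.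

Where does the step lead? The step has a reaction energy of -52.6 kcal/mol in electronic energy between the minima at the two ends of the path at ωB97M-V/def2-TZVP//B3LYP-D3(BJ)/def2-SVP in the gas phase. The same path shows a reaction energy of -57.1 kcal/mol in electronic energy between the minima at the two ends of the path at B3LYP-D3(BJ)/def2-SVP in the gas phase.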